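`C=C[C:5]#[N+:1][O-:8].CCN(C)[C:4]#[N:9]>>C=C[c:5]1[n:1][o:8][c:4](N(C)CC)[n:9]1`

`Br[C:5]#[N+:1][O-:8].CCN(C)[C:4]#[N:9]>>CCN(C)[c:4]1[o:8][n:1][c:5](Br)[n:9]1`

Taken from left to right as drawn, the one reaction is a 1,3-dipolar cycloaddition of a nitrile oxide to a cyano group and so is the other.

The single change between the two reactions is the group on C5: the vinyl member carries a vinyl group there, the bromo member a bromine atom. On the left-hand side of each reaction stand two separate molecules. One is the nitrile oxide, a chain of C5, N1 and O8 with a triple bond C5-N1, a positive formal charge on N1 and a negative formal charge on O8. The other, common to both members, holds the cyano group, a triple bond N9-C4, with C4 attached to a nitrogen that bears a methyl and an ethyl group. The right-hand side holds one molecule with a ring of five atoms, running C5, N1, O8, C4, N9 and back to C5. Two bonds form, C5-N9 and O8-C4, and they close this ring. The triple bonds C5-N1 and N9-C4 are gone, and each of these atom pairs remains bonded within the ring. The formal charges on N1 and O8 are gone as well. On both sides the changed group sits directly on C5, an atom whose bonds change. In the vinyl member the group is joined to C5 through its inner carbon, and its terminal carbon stands two bonds from C5; in the bromo member the bromine atom is itself bonded to C5.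

Lower means further towards the negative; at 1.0 kcal/mol or less apart, two reaction energies are too close to call; one definition serves both members: right-hand side less left-hand side, taken between the separate, relaxed molecules of the two sides; reactants and products keep the structures optimised at B3LYP-D3(BJ)/def2-SVP, where their harmonic frequencies are computed as well; only the kind of energy changes; level and medium stay B3LYP-D3(BJ)/def2-SVP and the gas phase; free energy is meant at 298.15 K, with each molecule as an ideal gas at 1 atm; both reactions join two molecules into one; the entropy lost with the free motion of two molecules enters only the free energy, with a plus sign.

The vinyl member's reaction energy in electronic energy amounts to -64.9 kcal/mol, the bromo member's to -70.6 kcal/mol: a difference of 5.7 kcal/mol, and the bromo member lies lower.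

The reaction energies in free energy are -46.6 kcal/mol (the vinyl member) and -53.2 kcal/mol (the bromo member); the bromo member's reaction energy is the lower of the two, by 6.6 kcal/mol.

Subtracting the vinyl member's reaction energy from the bromo member's gives the energy of a formal exchange: the bromo member's reaction forwards, the vinyl member's backwards.

As the kind of energy changes, the vinyl member's reaction energy shifts by +18.3 kcal/mol, the bromo member's by +17.4 kcal/mol: the difference goes from -5.7 kcal/mol to -6.6 kcal/mol, a change of 0.9 kcal/mol.

For this class the count runs over 60 pairs, which draw on 45 reactions: signs aside, the median is 17.7 kcal/mol for a reaction energy's shift and 0.5 kcal/mol for a difference's change, and 1.3 kcal/mol bounds the change in eight pairs out of ten; a lower member can be named in electronic energy in 39 pairs: in free energy the same member is lower in 31, the other in none, and the call is too close in 8; this pair was itself counted.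

On a further pair from this class, the difference in electronic energy is kept as the estimate in free energy, with 1.3 kcal/mol either way covering eight cases out of ten; the lower member stays the lower in 31 of 39 pairs that can be ranked; the 0.5 kcal/mol of a difference compares with 17.7 kcal/mol for a reaction energy on its own: at least double; the 1.3 kcal/mol reflects how the differences scatter, not how accurate the harmonic treatment is.

In this pair the difference changes by 0.9 kcal/mol, within the rule's 1.3 kcal/mol; in electronic energy as in free energy, the lower reaction energy belongs to the bromo member.

How often such an estimate holds was counted on some computed cases of the class; for further cases it may hold less often.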